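`CC(C)/[CH:3]=[S+:4]/[O-:1].CC/[CH:8]=[CH:6]/C>>CC[C@H:8]1[C@@H:3](C(C)C)[S:4][O:1][C@@H:6]1C`

`CC(C)/[CH:3]=[S+:4]/[O-:1].C/[CH:6]=[CH:8]/C(F)(F)F>>CC(C)[C@H:3]1[S:4][O:1][C@H:6](C)[C@H:8]1C(F)(F)F`

As drawn, from left to right, either reaction is a 1,3-dipolar cycloaddition of a sulfine (a thiocarbonyl oxide) to an alkene.

One thing differs between the two drawings: C8 carries an ethyl group in the ethyl member and a trifluoromethyl group in the trifluoromethyl member. Everything else is shared. The sulfine is the same molecule in both: C3 bears an isopropyl group and one hydrogen and is double-bonded to S4, which has the formal plus charge, and S4 is singly bonded to O1, which has the formal minus charge. The alkene partner in each is an open-chain molecule with a double bond between C8 and C6, and C6 bears a methyl group and one hydrogen. For both members, two bonds form: C3-C8 joins the carbon end of the sulfine to the alkene carbon with the varied group, and O1-C6 joins the oxygen end to the alkene carbon with the methyl group. C3-S4 drops to a single bond, C8-C6 drops to a single bond, and no bond is drawn as breaking outright. The varied group sits directly on C8, an atom that takes a new bond. Each product is a neutral five-membered ring of C3, S4, O1, C6 and C8, with S4 bonded to O1.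

At 1.0 kcal/mol or less a gap counts as too close to call; both members' barriers are counted from the separated molecules; the geometries come from B3LYP-D3(BJ)/def2-SVP for both levels; every barrier below is an electronic energy in the gas phase.

The barriers at B3LYP-D3(BJ)/def2-SVP are 8.1 kcal/mol for the ethyl member and 5.5 kcal/mol for the trifluoromethyl member; the trifluoromethyl member's is the lower by 2.6 kcal/mol.

At ωB97M-V/def2-TZVP the barrier is 19.3 kcal/mol for the ethyl member and 17.9 kcal/mol for the trifluoromethyl member; the trifluoromethyl member's is the lower by 1.4 kcal/mol.

The barriers move by +11.2 kcal/mol for the ethyl member and by +12.4 kcal/mol for the trifluoromethyl member between B3LYP-D3(BJ)/def2-SVP and ωB97M-V/def2-TZVP; the trifluoromethyl member's barrier less the ethyl member's makes a gap of -2.6 kcal/mol before the change and of -1.4 kcal/mol after, a move of 1.2 kcal/mol.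

With 436 pairs of 356 reactions of this class counted, by size, the median move is 11.6 kcal/mol for a barrier and 0.7 kcal/mol for a gap, and eight gaps of ten move by 1.1 kcal/mol or less; 297 of the pairs have a gap that is called at B3LYP-D3(BJ)/def2-SVP: at ωB97M-V/def2-TZVP the order is kept in 249 of these, turned round in none and too close to call in 48; this pair is among those counted.

Turning to a further pair of the class, the gap at ωB97M-V/def2-TZVP is estimated as the gap at B3LYP-D3(BJ)/def2-SVP, plus or minus 1.1 kcal/mol in eight cases of ten; a single barrier is another matter: its median move, 11.6 kcal/mol, is at least twice the gap's, 0.7 kcal/mol; the 1.1 kcal/mol comes from the spread of the gaps' moves and says nothing of the error of either level.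

With 1.2 kcal/mol, the move of this pair's gap lies beyond the allowance of 1.1 kcal/mol; the order of the two holds, with the trifluoromethyl member the lower at B3LYP-D3(BJ)/def2-SVP as at ωB97M-V/def2-TZVP.

How often such an estimate holds was counted on some computed cases of the class; for further cases it may hold less often.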